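One new bond has to be made in `C[C:3]#[N+:4][N-:9]/[CH:8]=[N:1]/c1ccncc1>>C[c:3]1[n:4][n:9][cH:8][n:1]1-c1ccncc1`: C3-N1, and no bond is drawn as breaking. Read the left side as a chain. The methyl group stands on C3, C3 is triple-bonded to N4, N4 carries the plus charge, and N9 beside it carries the minus charge. Then comes the C8-N1 double bond, and N1 holds the pyridine ring. Joining C3 to N1 ties the chain into a ring. The product `C[c:3]1[n:4][n:9][cH:8][n:1]1-c1ccncc1` is a five-membered ring with no formal charges. In the drawing, C8-N1 drops to a single bond and N9-C8 rises to a double bond, while C3-N4 starts as a triple bond and ends as a double bond. The step drawn here, read from left to right, is a ring closure of an N-imidoyl nitrile imine to a 4H-1,2,4-triazole.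

What does a synthetic chemist want to know here? How high is the climb to the saddle point, from which starting point is that height counted, and how far does the number move when the method or the surroundings change? For a common footing, energies are given in electronic energy at ωB97M-V/def2-TZVP//B3LYP-D3(BJ)/def2-SVP in the gas phase and a barrier is counted from the reactant at its lowest located minimum, unless something else is named. For this ring closure, the calculation finds a barrier of 4.9 kcal/mol above the reactant at its lowest located minimum, in electronic energy at ωB97M-V/def2-TZVP//B3LYP-D3(BJ)/def2-SVP in the gas phase.

Every barrier is counted from somewhere. The reactant here is one molecule, with no partner to count from, and the minimum at the reactant end of the path is a starting point of its own. Counted from it, the step has a barrier of 4.9 kcal/mol above the minimum at the reactant end of the path, in electronic energy at ωB97M-V/def2-TZVP//B3LYP-D3(BJ)/def2-SVP in the gas phase.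

Next comes the method. The geometries stay as they are, and the energy alone is worked out again on them. With the saddle point and the minima on both sides kept as optimised at B3LYP-D3(BJ)/def2-SVP, the barrier in electronic energy above the reactant at its lowest located minimum in the gas phase comes to 6.3 kcal/mol at B3LYP-D3(BJ)/def2-SVP, 6.6 kcal/mol at B3LYP/6-31G(d), 5.6 kcal/mol at ωB97X-D/6-311+G(d,p) and 4.9 kcal/mol at ωB97M-V/def2-TZVP. Two of these methods can be set against the method of the geometries. With B3LYP-D3(BJ)/def2-SVP as the reference, B3LYP/6-31G(d)//B3LYP-D3(BJ)/def2-SVP moves the barrier, counted from the reactant at its lowest located minimum, by no more than 0.3 kcal/mol, in electronic energy in the gas phase: the two values count as about the same. With B3LYP-D3(BJ)/def2-SVP as the reference, ωB97X-D/6-311+G(d,p)//B3LYP-D3(BJ)/def2-SVP moves the barrier, counted from the reactant at its lowest located minimum, by no more than 0.7 kcal/mol, in electronic energy in the gas phase: the two values count as about the same.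

Last come the surroundings. The calculation treats two of them, each with two models. For the one solvent, the barrier, counted from the reactant at its lowest located minimum, moves by 0.9 kcal/mol on the way from the gas phase into a conductor-like polarizable continuum model of acetonitrile, at B3LYP-D3(BJ)/def2-SVP, in electronic energy: the two values count as about the same. With its second model, the barrier, counted from the reactant at its lowest located minimum, moves by 1.0 kcal/mol on the way from the gas phase into the SMD (solvation model based on density) continuum model of acetonitrile, at B3LYP-D3(BJ)/def2-SVP, in electronic energy: the two values count as about the same. For the other solvent, the barrier, counted from the reactant at its lowest located minimum, moves by 0.5 kcal/mol on the way from the gas phase into a conductor-like polarizable continuum model of toluene, at B3LYP-D3(BJ)/def2-SVP, in electronic energy: the two values count as about the same. With its second model, the barrier, counted from the reactant at its lowest located minimum, moves by 0.6 kcal/mol on the way from the gas phase into the SMD (solvation model based on density) continuum model of toluene, at B3LYP-D3(BJ)/def2-SVP, in electronic energy: the two values count as about the same.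

That leaves where the step leads. The pair of charges on N4 and N9 is gone in the product, and the ring is closed. The step has a -54.1 kcal/mol reaction energy between the minima at the two ends of the path, in electronic energy at ωB97M-V/def2-TZVP//B3LYP-D3(BJ)/def2-SVP in the gas phase. It also has a -46.5 kcal/mol reaction energy between the minima at the two ends of the path, in electronic energy at B3LYP-D3(BJ)/def2-SVP in the gas phase.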